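`C[CH2:8][OH:1].C[C:6](C)=[N:7]c1cccc(F)c1`

Note to self: read the structures first. On the alcohol, C8 carries a methyl group, O1 and H8, and O1 carries H1. On the imine, C6 carries two methyl groups and a double bond to N7, and N7 carries an aryl ring with a fluorine meta to the nitrogen. The step as drawn: `C[CH2:8][OH:1].C[C:6](C)=[N:7]c1cccc(F)c1>>C[CH:8]=[O:1].C[CH:6](C)[NH:7]c1cccc(F)c1`.

The step drawn here, read from left to right, is an uncatalysed transfer of two hydrogens from an alcohol to an imine.

So H8 goes from C8 to C6, and H1 goes from O1 to N7. Two bonds form, H8-C6 and H1-N7, and two break, H8-C8 and O1-H1. C8-O1 rises to a double bond and C6-N7 drops to a single bond.

What would one expect from these structures alone? The forecaster reasoned that N7 would accept a proton far more willingly than C6 would accept a hydride from an intact alcohol. It expected O1-H1 to change before H8-C6. The forecaster pictured O1 taking on alkoxide character and N7 taking on iminium character, and it reasoned that this would make H8 hydridic and C6 electrophilic. The path should therefore run in two stages within one saddle: a proton phase, then the hydride shift. The transition state was expected to be central. The forecaster reasoned that no catalyst and no solvent would be there to stabilise the polarised ring. It also thought that the two methyl groups and the aryl ring would count against C6, and it guessed its figure for the barrier from all that.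

Now the calculation. First the conventions: energies are given in electronic energy at B3LYP-D3(BJ)/def2-SVP in the gas phase and a barrier is counted from the complex of the two partners, unless something else is named. One more note on terms: by bond order is meant the Wiberg bond order in the IAO basis, by charge the IAO charge.

Where does the transition state lie? The transition state is reached at 48% of the stretch of the path in which the bonds change. Look at H8 and H1 there: at 48% of the stretch of the path in which the bonds change, the electronic energy at B3LYP-D3(BJ)/def2-SVP in the gas phase is 30.1 kcal/mol above the complex of the two partners, with H8-C6 at 1.52 Å (bond order 0.32), H1-N7 at 1.13 Å (0.63), H8-C8 at 1.26 Å (0.60), O1-H1 at 1.41 Å (0.26).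

How far have the bonds come at that point? The blind forecast that the transition state would be central holds: judged by how far the bond changes have come at the transition state, 53% on average (under 40% early, over 60% late), the transition state is central; the per cent of the stretch says where it lies on the way, which is another measure.

Do the bonds change together or one after the other? The blind forecast that O1-H1 would change before H8-C6 along the path has the numbers leaning in its favour: they put O1-H1 ahead, though not by enough on every measure for a firm call. O1-H1 is half changed at 40% of the stretch of the path in which the bonds change, and H8-C6 is half changed at 55% of that stretch.

As for the profile, the blind forecast that the path would run in two stages does not hold: the path has a single stage.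

How high is the saddle? The better functional and basis give a barrier of 36.7 kcal/mol at ωB97M-V/def2-TZVP//B3LYP-D3(BJ)/def2-SVP in the gas phase, in electronic energy, above the complex of the two partners. Beside it stands a barrier of 30.1 kcal/mol at B3LYP-D3(BJ)/def2-SVP in the gas phase, in electronic energy, above the complex of the two partners. The blind forecast of 38.0 kcal/mol for the barrier in electronic energy above the complex of the two partners at B3LYP-D3(BJ)/def2-SVP in the gas phase lies 7.9 kcal/mol over the calculated value.

Next, look at H8-C8 and O1-H1: at 75% of the stretch of the path in which the bonds change, the electronic energy at B3LYP-D3(BJ)/def2-SVP in the gas phase is 17.7 kcal/mol above the complex of the two partners, with H8-C6 at 1.14 Å (bond order 0.77), H1-N7 at 1.02 Å (0.81), H8-C8 at 1.66 Å (0.14), O1-H1 at 1.66 Å (0.09).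

At 75% of that stretch the path is not yet at its end: the energy there lies 23.8 kcal/mol above the minimum at the product end of the path. The step comes with a -6.1 kcal/mol reaction energy at B3LYP-D3(BJ)/def2-SVP in the gas phase, in electronic energy, between the minima at the two ends of the path.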